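`C/[CH:7]=[CH:6]/[CH-:2][N+:3]#[C:5]c1cccc(Cl)c1`

Here is how I read this one, as someone who would have to make and handle the compound. At the reactant end of the path sits an open chain. C7 carries a methyl group and a double bond to C6. C6 is joined to C2, which holds the formal negative charge. C2 is joined to N3, which holds the formal positive charge, and N3 has a triple bond to C5. C5 carries the chlorophenyl ring. Written with its product, the step is `C/[CH:7]=[CH:6]/[CH-:2][N+:3]#[C:5]c1cccc(Cl)c1>>C[C@@H:7]1[CH:6]=[CH:2][N:3]=[C:5]1c1cccc(Cl)c1`.

The step drawn here, read from left to right, is a 1,5-electrocyclisation of a C-vinyl nitrile ylide.

Now compare the two drawings. The product is a five-membered ring holding one nitrogen, and it carries no formal charges. C5-C7 is the new bond that closes this ring. C6-C7 drops to a single bond. C2-C6 rises to a double bond. The triple bond of the reactant appears as a carbon-nitrogen double bond in the product. C2-N3 is drawn as a single bond on both sides. One bond forms and none breaks, and the chlorophenyl ring and the methyl group stay where they are.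

Unless something else is named, barriers are counted from the minimum at the reactant end of the path and given in electronic energy, in the gas phase, at B3LYP-D3(BJ)/def2-SVP. Likewise, the charges are IAO charges and the bond orders are of Wiberg's kind, in the IAO basis.

Three things stay open for anyone who wants to use this ylide: the height of the barrier, its place on the path, and the progress of C5-C7 at that place.

The atoms to watch are C5 and C7. 1% into the stretch of the path in which the bonds change, the electronic energy at B3LYP-D3(BJ)/def2-SVP in the gas phase stands at 8.2 kcal/mol above the minimum at the reactant end of the path; C5-C7 is 2.78 Å long (bond order 0.13).

How high does the path go? The climb comes out as an 11.3 kcal/mol barrier above the minimum at the reactant end of the path, in electronic energy at B3LYP-D3(BJ)/def2-SVP in the gas phase. Beside it stands a 9.0 kcal/mol barrier above the minimum at the reactant end of the path, in electronic energy at ωB97M-V/def2-TZVP//B3LYP-D3(BJ)/def2-SVP in the gas phase.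

Where does the transition state lie? The transition state lies at 33% of the stretch of the path in which the bonds change.

How far has the new bond come at that point? Early or late is judged here by the bond order: the forming bond has come 25% of its way at the transition state (early under 40%, late over 60%), which makes it early; the place on the way, in per cent of the stretch, is a second measure.

And where on the path is C5-C7 half made? C5-C7 is half changed at 51% of the stretch of the path in which the bonds change. The path has a single stage.

Now look at C5-C7 once more. 99% into the stretch of the path in which the bonds change, the electronic energy at B3LYP-D3(BJ)/def2-SVP in the gas phase stands at 18.0 kcal/mol below the minimum at the reactant end of the path; C5-C7 is 1.65 Å long (bond order 0.94).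

From the point at 99% of that stretch the energy has 22.4 kcal/mol yet to fall to the minimum at the product end of the path. The step as a whole has a reaction energy of -40.4 kcal/mol between the minima at the two ends of the path, in electronic energy at B3LYP-D3(BJ)/def2-SVP in the gas phase. For steps of this kind the more reliable ωB97M-V/def2-TZVP puts the reaction energy about 8 kcal/mol lower than B3LYP-D3(BJ)/def2-SVP does, which would make it about -48 kcal/mol for this step.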